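In `C[C:7]([CH3:3])=[C:8](C)[N-:9][N+:4]#[C:10]c1ccoc1>>C[C:7](=[CH2:3])/[C:8](C)=[N:9]\[N:4]=[CH:10]\c1ccoc1`, the bond to be made is H3-C10 and the bond to be broken is H3-C3. The step drawn here, read from left to right, is a [1,6] shift of hydrogen from a methyl group, cis to the dipole on the far carbon of the vinyl group, to the nitrile carbon of an N-vinyl nitrile imine, giving an azine. This shift is one of two rival steps of this nitrile imine, and this calculation does not show it to beat the other, ring closure to a 4H-pyrazole.

The reactant is a neutral molecule that carries two formal charges, a negative one on N9 and a positive one on N4. N4 and C10 are joined by a triple bond, and C7 and C8 by a double bond. C3 and C10 are the two ends of a six-atom chain that runs through C7, C8, N9 and N4. C3 is one of two methyl groups on C7, and H3 is one of its three hydrogens. C8 bears a third methyl group. C10 bears a furan ring, attached through a ring carbon beta to the oxygen. The product is an azine, a neutral molecule with no formal charges. Its C3 is a methylene end with two hydrogens, and C3-C7 rises to a double bond. C7-C8 drops to a single bond, and C8-N9 rises to a double bond. N4-C10 is drawn as a double bond in the product. C10 has the former H3 as its new substituent, beside the furan ring, and the two nitrogens N9 and N4 each carry one double bond to carbon.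

For both reaction energies the reactant side's energy is taken off the product side's: a difference between the reactant and the product, each at its lowest located minimum; the geometries, the harmonic frequencies and the energies all come from one level, B3LYP-D3(BJ)/def2-SVP in the gas phase; throughout this class one molecule becomes another. This step's reaction energy is -20.1 kcal/mol in electronic energy and -19.5 kcal/mol with zero-point energy: a correction of +0.6 kcal/mol. Every vibration keeps some energy even at absolute zero, its zero-point energy, and the correction is the change of that energy; the number of molecules stays the same, so no free motion is traded for vibration: the correction comes from vibrations that have grown stiffer or softer. Class aside, over 17,607 computed steps in which one molecule becomes another, none larger than 26 non-hydrogen atoms, the median correction is 0.0 kcal/mol, four in five from -0.9 kcal/mol to +1.9 kcal/mol; without a class to go by, the rule by the count of molecules gives the estimate: the electronic reaction energy itself, with a margin of 1.9 kcal/mol. For the 99 steps counted in this class alone the correction has a median of +0.7 kcal/mol and spans +0.3 kcal/mol to +1.0 kcal/mol in four cases of five; this step's own correction lies inside that range. To estimate the reaction energy with zero-point energy of a further step of this class, add 0.7 kcal/mol to its electronic reaction energy and allow a margin of 0.4 kcal/mol, and at least four in five of the counted corrections lie that near the median; such a margin covers the correction alone and says nothing of how accurate either reaction energy is; a class whose margin is over half of its median (0.4 kcal/mol on 0.7 kcal/mol) settles the correction's sign in four cases of five and leaves its size between +0.3 kcal/mol and +1.0 kcal/mol: the sign carries over, the amount does not. Worked on this step, the rule by the count of molecules keeps -20.1 kcal/mol; the calculation has -19.5 kcal/mol; the two lie 0.6 kcal/mol apart, inside the count's margin of 1.9 kcal/mol. The class's rule yields -20.1 kcal/mol plus 0.7 kcal/mol, that is -19.4 kcal/mol, and leaves 0.1 kcal/mol to the computed -19.5 kcal/mol: inside the class's margin of 0.4 kcal/mol; the nearer estimate is the class's. B3LYP-D3(BJ)/def2-SVP puts this step's electronic reaction energy too high: on the same geometries ωB97M-V/def2-TZVP gives -27.5 kcal/mol.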